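In `CS[c:6]1o[cH:9][cH:7][cH:3]1.c1cc(C[CH:1]=[O:5])co1>>CS[C@@:6]12O[C@@H:9]([CH:7]=[CH:3]1)[O:5][C@H:1]2Cc1ccoc1`, two bonds have to form, C6-C1 and C9-O5, and the drawing marks none as broken outright. What gives way is multiple-bond character. C1-O5 drops to a single bond. In the furan ring, C6-C3 and C7-C9 drop to single bonds, and C3-C7 rises to a double bond.

As drawn, from left to right, this step is a hetero-Diels-Alder reaction of a diene with a heterodienophile.

The structures show where the new links go. C6 carries the methylthio group and C9 carries a hydrogen. Both are attached to the ring oxygen, so they are the two ends of the furan's chain of four carbons. C1 is the aldehyde carbon, bearing a hydrogen and a methylene group that leads to a second furan ring, and O5 is the aldehyde oxygen. That second ring is drawn alike on both sides. In the product, C6, C3, C7, C9, O5 and C1 make up a new six-membered ring, the former furan oxygen bridges C6 and C9, and C6, C9 and C1 are stereocentres.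

The saddle point and the minima on both sides were optimised at B3LYP-D3(BJ)/def2-SVP, and every other level here is a single point on those geometries. At the saddle point the reacting atoms form a ring of six atoms, and the shape is endo. How high is the barrier on these structures, and on which side of zero does the reaction energy lie? How far do both numbers differ from one level to the next?

The setting, unless another is named: electronic energy, B3LYP-D3(BJ)/def2-SVP, the gas phase, with a barrier measured from the separated molecules.

The geometry's own level gives a barrier of 22.3 kcal/mol at B3LYP-D3(BJ)/def2-SVP in the gas phase, in electronic energy, above the separated molecules. For the overall step, the same level has a 3.9 kcal/mol reaction energy at B3LYP-D3(BJ)/def2-SVP in the gas phase, in electronic energy, between the separate, relaxed molecules of the two sides.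

The next level keeps the basis set and changes the functional, with a barrier of 18.7 kcal/mol at PBE0-D3(BJ)/def2-SVP//B3LYP-D3(BJ)/def2-SVP in the gas phase, in electronic energy, above the separated molecules. From B3LYP-D3(BJ)/def2-SVP to PBE0-D3(BJ)/def2-SVP//B3LYP-D3(BJ)/def2-SVP the barrier, counted from the separated molecules, falls by 3.6 kcal/mol; both barriers are in electronic energy in the gas phase. For the overall step, this single point has a -3.5 kcal/mol reaction energy at PBE0-D3(BJ)/def2-SVP//B3LYP-D3(BJ)/def2-SVP in the gas phase, in electronic energy, between the separate, relaxed molecules of the two sides.

Then the functional stays and the basis set changes, and the calculation arrives at a barrier of 22.1 kcal/mol at PBE0-D3(BJ)/def2-TZVP//B3LYP-D3(BJ)/def2-SVP in the gas phase, in electronic energy, above the separated molecules. From B3LYP-D3(BJ)/def2-SVP to PBE0-D3(BJ)/def2-TZVP//B3LYP-D3(BJ)/def2-SVP the barrier, counted from the separated molecules, moves by 0.2 kcal/mol: the two values count as about the same; both barriers are in electronic energy in the gas phase. The step itself comes out with a 1.0 kcal/mol reaction energy at PBE0-D3(BJ)/def2-TZVP//B3LYP-D3(BJ)/def2-SVP in the gas phase, in electronic energy, between the separate, relaxed molecules of the two sides.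

The remaining level pairs that basis set with a third functional, and its single point has a barrier of 24.3 kcal/mol at ωB97M-V/def2-TZVP//B3LYP-D3(BJ)/def2-SVP in the gas phase, in electronic energy, above the separated molecules. From B3LYP-D3(BJ)/def2-SVP to ωB97M-V/def2-TZVP//B3LYP-D3(BJ)/def2-SVP the barrier, counted from the separated molecules, rises by 2.0 kcal/mol; both barriers are in electronic energy in the gas phase. For the overall step, the same single point yields a 0.6 kcal/mol reaction energy at ωB97M-V/def2-TZVP//B3LYP-D3(BJ)/def2-SVP in the gas phase, in electronic energy, between the separate, relaxed molecules of the two sides.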